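What barrier and what transition state does the step `C[C:6]#[N+:3][S-:4].C[C:5](c1cccnc1)=[CH2:7]>>C[C:6]1=[N:3][S:4][C@:5](C)(c2cccnc2)[CH2:7]1` have? The forecaster could see the structures, the bonds that change, the level, the medium and what was asked, and it could see no number of the calculation.

As drawn, from left to right, this step is a 1,3-dipolar cycloaddition of a nitrile sulfide to an alkene. Partner A is `C[C:6]#[N+:3][S-:4]`, which bears N3, S4 and C6, and partner B is `[CH2:7]=[C:5](C)c1cccnc1`, which bears C5 and C7. In partner A, C6 carries a methyl group and is triple-bonded to N3, and N3 is bonded to S4; the formal positive charge stands on N3 and the formal negative charge on S4. In partner B, C5 carries a methyl group and a pyridyl ring and is double-bonded to the methylene end C7. Two bonds form, C6-C7 and S4-C5, while C7-C5 drops to a single bond. The triple bond C6-N3 is drawn as a double bond in the product. The product as drawn holds a five-membered ring.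

From these structures the forecaster reasoned that partner A should be a reactive dipole of high energy. The forecaster concluded that such a dipole and a strongly exothermic ring closure should bring the transition state early along the path. It expected both new bonds to be still long there. The forecaster pictured the unsubstituted terminus C7 as open to attack by C6. It expected S4-C5 to stay long because of the two substituents on C5 and the large soft sulfur. The forecaster also assumed that sulfur-carbon bonds should be intrinsically longer than carbon-carbon bonds. For the barrier the forecaster reasoned that the pyridyl ring should lower the empty orbital of the alkene. It expected this to help the sulfur end of the dipole and to ease the barrier. With that the forecaster guessed one figure for the barrier and one for each new bond.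

The answer now turns to the calculation, and the course of the step comes at its head: along the path the bonds change in one stage. Next is the geometry of the saddle point. The optimised structure has C6-C7 measuring 2.18 Å at the transition state. The forecast of 2.25 Å for C6-C7 came out 0.07 Å too long, which counts as a hit. At the sulfur end, the same structure has S4-C5 measuring 2.94 Å. The forecast of 2.70 Å for S4-C5 came out 0.24 Å too short. The closed ring of the product has C6-C7 measuring 1.52 Å at the product end of the path and S4-C5 measuring 1.90 Å.

Bonding is the next question. The bond orders are of Wiberg's kind, in the IAO basis and the charges are IAO charges, at B3LYP-D3(BJ)/def2-SVP. The forming bonds show a C6-C7 bond order of 0.31 at the transition state and an S4-C5 bond order of 0.19. The two bonds already present in the partners show a C6-N3 bond order of 2.18 and a C7-C5 bond order of 1.57. Set against the whole change of the step, C6-C7 has made 31% of its change in bond order, and S4-C5 has made 21% of its change in bond order. The pair shares a synchronicity of 0.80 at the transition state. On average the two forming bonds stand at 26% of their change in bond order at the transition state. On the position of the saddle point along the path, the blind forecast that the transition state would be early holds: this is an early transition state.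

Charge is the third question. S4 holds -0.14 e on S4 at the reactant end of the path, then -0.03 e on S4 at the transition state. C6 holds 0.13 e on C6 at the reactant end of the path, then 0.12 e on C6 at the transition state. The partners carry a net charge of 0.01 e on partner A at the transition state and a net charge of -0.01 e on partner B at the transition state.

The energies now follow one convention: barriers are counted from the complex of the two partners; unless something else is named they are given in electronic energy, in the gas phase, at ωB97M-V/def2-TZVP//B3LYP-D3(BJ)/def2-SVP. Reaching the saddle point has its price in shape: the electronic distortion energy of partner B at B3LYP-D3(BJ)/def2-SVP in the gas phase, 5.1 kcal/mol, is smaller than that of partner A, 13.2 kcal/mol. Against that cost stands an electronic interaction energy of -14.5 kcal/mol between the two distorted partners at the transition state at B3LYP-D3(BJ)/def2-SVP in the gas phase. For the step as a whole comes a reaction energy of -39.6 kcal/mol in electronic energy between the minima at the two ends of the path at ωB97M-V/def2-TZVP//B3LYP-D3(BJ)/def2-SVP in the gas phase.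

Two starting points serve for the climb. One reading is a barrier of 3.7 kcal/mol in electronic energy above the separated molecules at B3LYP-D3(BJ)/def2-SVP in the gas phase. The other is a barrier of 13.3 kcal/mol in electronic energy above the complex of the two partners at B3LYP-D3(BJ)/def2-SVP in the gas phase. Keep basis-set superposition in mind: with a double-zeta basis, partners that sit close use each other's basis functions, so the complex and the saddle point both come out a few kcal/mol too low relative to the separated molecules. Surroundings come in next. Going from the gas phase to a conductor-like polarizable continuum model of toluene at B3LYP-D3(BJ)/def2-SVP, in electronic energy, raises the barrier, counted from the separated molecules, by 1.4 kcal/mol; going from the gas phase to the SMD (solvation model based on density) continuum model of toluene at B3LYP-D3(BJ)/def2-SVP, in electronic energy, raises the barrier, counted from the separated molecules, by 2.6 kcal/mol. Going from the gas phase to a conductor-like polarizable continuum model of acetonitrile at B3LYP-D3(BJ)/def2-SVP, in electronic energy, raises the barrier, counted from the separated molecules, by 2.6 kcal/mol; going from the gas phase to the SMD (solvation model based on density) continuum model of acetonitrile at B3LYP-D3(BJ)/def2-SVP, in electronic energy, raises the barrier, counted from the separated molecules, by 3.0 kcal/mol.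

The remaining barriers are all counted from the complex of the two partners, on the same structures. The series opens with a barrier of 18.3 kcal/mol in electronic energy above the complex of the two partners at M06-2X/def2-TZVP//B3LYP-D3(BJ)/def2-SVP in the gas phase. Next comes a barrier of 17.5 kcal/mol in electronic energy above the complex of the two partners at ωB97X-D/def2-SVP//B3LYP-D3(BJ)/def2-SVP in the gas phase. Then comes a barrier of 18.7 kcal/mol in electronic energy above the complex of the two partners at ωB97X-D/def2-TZVP//B3LYP-D3(BJ)/def2-SVP in the gas phase. The convention of this answer closes the series with a barrier of 17.6 kcal/mol in electronic energy above the complex of the two partners at ωB97M-V/def2-TZVP//B3LYP-D3(BJ)/def2-SVP in the gas phase. The blind forecast of 12.0 kcal/mol for the barrier in electronic energy above the complex of the two partners at ωB97M-V/def2-TZVP//B3LYP-D3(BJ)/def2-SVP in the gas phase came out 5.6 kcal/mol too low.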